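Start with the bonds that have to be made and broken, and read them off `C[C:4](C)=[S+:9][O-:6].CCOC(=O)[C:2]#[CH:3]>>CCOC(=O)[C:2]1=[CH:3][O:6][S:9][C:4]1(C)C`. C4-C2 forms and O6-C3 forms: those are your two new bonds. C4-S9 drops to a single bond. C2-C3 is a triple bond on the left and a double bond on the right. S9-O6 is drawn single on both sides. What ring do you get? Walk round it: C2, C3, O6, S9, C4 and back to C2, a ring of five atoms. The ester group stays on C2, and both methyl groups stay on C4. The step drawn here, read from left to right, is a 1,3-dipolar cycloaddition of a sulfine (a thiocarbonyl oxide) to an alkyne.

What is open? How high is the barrier of this step? And when somebody quotes "the barrier", which energy do they mean, and does the figure stay put when you change that energy, or the level?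

You need a convention before any figure: the level is ωB97M-V/def2-TZVP//B3LYP-D3(BJ)/def2-SVP in the gas phase and the energies are given in electronic energy, unless something else is named; a barrier is counted from the separated molecules. With that settled, the saddle point carries a 17.5 kcal/mol barrier in electronic energy above the separated molecules at ωB97M-V/def2-TZVP//B3LYP-D3(BJ)/def2-SVP in the gas phase.

Now walk through the kinds of energy, starting from this bare electronic energy. What happens with the zero-point energy? You get an 18.6 kcal/mol barrier in electronic energy with zero-point energy above the separated molecules at ωB97M-V/def2-TZVP//B3LYP-D3(BJ)/def2-SVP in the gas phase. Checked on the geometry's own numbers, going from electronic energy to electronic energy with zero-point energy at B3LYP-D3(BJ)/def2-SVP in the gas phase raises the barrier, counted from the separated molecules, by 1.1 kcal/mol. Enthalpy is the next stop, with an 18.0 kcal/mol barrier in enthalpy above the separated molecules at ωB97M-V/def2-TZVP//B3LYP-D3(BJ)/def2-SVP in the gas phase. On those same numbers, going from electronic energy to enthalpy at B3LYP-D3(BJ)/def2-SVP in the gas phase moves the barrier, counted from the separated molecules, by 0.5 kcal/mol, which counts as about the same.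

What about free energy? The harmonic treatment gives a 31.5 kcal/mol barrier in free energy (harmonic, 1 atm) above the separated molecules at ωB97M-V/def2-TZVP//B3LYP-D3(BJ)/def2-SVP in the gas phase. Once more on the geometry's own numbers, going from electronic energy to free energy (harmonic, 1 atm) at B3LYP-D3(BJ)/def2-SVP in the gas phase raises the barrier, counted from the separated molecules, by 14.1 kcal/mol.

The treatment of low modes after Grimme places each vibration's entropy between that of a harmonic oscillator and that of a free rotor, closer to the rotor the softer the vibration, while zero-point energy and enthalpy stay harmonic. With it the calculation gives a 32.4 kcal/mol barrier in free energy (low modes after Grimme, 1 atm) above the separated molecules at ωB97M-V/def2-TZVP//B3LYP-D3(BJ)/def2-SVP in the gas phase.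

Then comes the standard state. The harmonic treatment now stands at a 29.6 kcal/mol barrier in free energy (harmonic, 1 M) above the separated molecules at ωB97M-V/def2-TZVP//B3LYP-D3(BJ)/def2-SVP in the gas phase. Low modes after Grimme bring a 30.5 kcal/mol barrier in free energy (low modes after Grimme, 1 M) above the separated molecules at ωB97M-V/def2-TZVP//B3LYP-D3(BJ)/def2-SVP in the gas phase. The matching comparison on the geometry's own numbers reads like this: going from electronic energy to free energy (low modes after Grimme, 1 M) at B3LYP-D3(BJ)/def2-SVP in the gas phase raises the barrier, counted from the separated molecules, by 13.1 kcal/mol.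

Now go back to electronic energy, keep the geometries, and change the level. What does the level do? On the geometries optimised at B3LYP-D3(BJ)/def2-SVP, the saddle point's and those of the minima on both sides, the barrier in electronic energy above the separated molecules in the gas phase comes to 6.2 kcal/mol at B3LYP-D3(BJ)/def2-SVP, 9.0 kcal/mol at M06-2X/6-31G(d), 17.3 kcal/mol at M06-2X/def2-TZVP, 14.8 kcal/mol at ωB97X-D/6-311+G(d,p) and 17.5 kcal/mol at ωB97M-V/def2-TZVP. Take the comparisons one at a time. To begin, set against B3LYP-D3(BJ)/def2-SVP, M06-2X/6-31G(d)//B3LYP-D3(BJ)/def2-SVP raises the barrier, counted from the separated molecules, by 2.7 kcal/mol, both in electronic energy in the gas phase. Next, set against B3LYP-D3(BJ)/def2-SVP, M06-2X/def2-TZVP//B3LYP-D3(BJ)/def2-SVP raises the barrier, counted from the separated molecules, by 11.1 kcal/mol, both in electronic energy in the gas phase. Finally, set against B3LYP-D3(BJ)/def2-SVP, ωB97X-D/6-311+G(d,p)//B3LYP-D3(BJ)/def2-SVP raises the barrier, counted from the separated molecules, by 8.6 kcal/mol, both in electronic energy in the gas phase.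

Where does the step lead? The path shows a -59.0 kcal/mol reaction energy in electronic energy between the minima at the two ends of the path at B3LYP-D3(BJ)/def2-SVP in the gas phase. The ring closure comes with a -49.6 kcal/mol reaction energy in electronic energy between the minima at the two ends of the path at ωB97M-V/def2-TZVP//B3LYP-D3(BJ)/def2-SVP in the gas phase.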